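In `O=[C:3]1[CH:9]=[C:5](c2ccccc2)[C@@H:4]1Oc1ccccc1>>O=[C:3]=[CH:9]/[C:5](c1ccccc1)=[CH:4]\Oc1ccccc1`, one bond has to break, C3-C4, and no pair of atoms that stands apart in the reactant has to be joined. The reactant is a four-membered ring of C3, C9, C5 and C4: C3 carries the carbonyl oxygen, C9 carries a hydrogen, C5 carries the phenyl group, and C4 carries a hydrogen and the phenoxy group. The drawn double bond of the ring lies between C9 and C5. With C3-C4 gone, an open chain runs from C3 through C9 and C5 to C4. Along this chain, C3-C9 rises to a double bond, C5-C4 rises to a double bond, and C9-C5 drops to a single bond. The carbonyl oxygen stays on C3, which ends with double bonds to both oxygen and C9. The phenyl group stays on C5 and the phenoxy group on C4. As drawn, from left to right, this step is an electrocyclic ring opening of a cyclobutenone to a vinylketene.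

The saddle point of this step and the minima on both sides were optimised at B3LYP-D3(BJ)/def2-SVP, and every other level here is a single point on those geometries. How high does the saddle point lie above the reactant? What number does each level give for it, and what does each give for the balance between the two sides? Unless something else is named, an energy here is an electronic energy at B3LYP-D3(BJ)/def2-SVP in the gas phase, and a barrier is counted from the reactant at its lowest located minimum. The calculation gives a 32.5 kcal/mol barrier in electronic energy above the reactant at its lowest located minimum at B3LYP-D3(BJ)/def2-SVP in the gas phase. The next single point yields a 33.0 kcal/mol barrier in electronic energy above the reactant at its lowest located minimum at B3LYP/def2-SVP//B3LYP-D3(BJ)/def2-SVP in the gas phase. The remaining level brings a 36.2 kcal/mol barrier in electronic energy above the reactant at its lowest located minimum at M06-2X/6-31G(d)//B3LYP-D3(BJ)/def2-SVP in the gas phase.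

Now the two sides of the step. Does the open chain lie below the ring? The optimised structures come to a reaction energy of -2.3 kcal/mol in electronic energy between the separate, relaxed molecules of the two sides at B3LYP-D3(BJ)/def2-SVP in the gas phase. The next single point yields a reaction energy of -2.1 kcal/mol in electronic energy between the separate, relaxed molecules of the two sides at B3LYP/def2-SVP//B3LYP-D3(BJ)/def2-SVP in the gas phase. The remaining level brings a reaction energy of 0.2 kcal/mol in electronic energy between the separate, relaxed molecules of the two sides at M06-2X/6-31G(d)//B3LYP-D3(BJ)/def2-SVP in the gas phase.

How far apart do the barriers stand, level by level? In electronic energy in the gas phase, the change from B3LYP-D3(BJ)/def2-SVP to B3LYP/def2-SVP//B3LYP-D3(BJ)/def2-SVP moves the barrier, counted from the reactant at its lowest located minimum, by 0.5 kcal/mol, which counts as about the same. For the remaining single point, in electronic energy in the gas phase, the change from B3LYP-D3(BJ)/def2-SVP to M06-2X/6-31G(d)//B3LYP-D3(BJ)/def2-SVP raises the barrier, counted from the reactant at its lowest located minimum, by 3.7 kcal/mol.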